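What happens to the bonds in the step `C[C@:8](C(F)(F)F)([CH2:1][CH:4]=[CH2:9])[CH:5]=[CH2:6]>>C/[C:8](C(F)(F)F)=[CH:5]\[CH2:6][CH2:9][CH:4]=[CH2:1]`, and how high is its barrier?

The bond to be made is C9-C6, and the bond to be broken is C1-C8. In the reactant `C[C@:8](C(F)(F)F)([CH2:1][CH:4]=[CH2:9])[CH:5]=[CH2:6]`, C8 carries four different groups: a methyl group, a trifluoromethyl group, an allyl arm and a vinyl arm. The allyl arm runs from C8 through the methylene carbon C1 to C4, which is doubly bonded to the methylene end C9. The vinyl arm runs from C8 to C5, which is doubly bonded to the methylene end C6. Read along both arms, the six carbons C9, C4, C1, C8, C5 and C6 form one unbroken chain, with a double bond at each end and the single bond C1-C8 at its centre. The two ends of this chain are the atoms that must join.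

Counting the bonds at each atom gives the rest. C9 and C6 each take on a new single bond, so C9-C4 drops to a single bond and C5-C6 drops to a single bond. C1 and C8 each give up a single bond, so C4-C1 rises to a double bond and C8-C5 rises to a double bond. One bond forms, one breaks, and the two double bonds change place. The product `C/[C:8](C(F)(F)F)=[CH:5]\[CH2:6][CH2:9][CH:4]=[CH2:1]` is again an open chain, now running C8, C5, C6, C9, C4, C1, with the new bond C9-C6 at its centre and a double bond at each end. The methyl and trifluoromethyl groups stay on C8 in both structures. At the transition state the reacting atoms form a ring of six atoms, and its shape is a boat.

How high is the barrier to this reorganisation?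

Energies are electronic, at B3LYP-D3(BJ)/def2-SVP; the barrier is counted from the minimum at the reactant end of the path; each number in a solvent rests on single points at the gas-phase geometries and is set against the gas phase; 0.5 kcal/mol or less counts as about the same.

For this boat saddle point the calculation arrives at a barrier of 38.5 kcal/mol in the gas phase.

With the conductor-like model, acetonitrile lowers the barrier by 0.6 kcal/mol; toluene lowers it by 0.3 kcal/mol: the second counts as about the same as in the gas phase.

With SMD, acetonitrile lowers the barrier by 0.9 kcal/mol; toluene lowers it by 0.6 kcal/mol.

For each solvent the two continuum models, the conductor-like one and SMD, give barriers within 0.5 kcal/mol of each other.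

By charge is meant the IAO charge.

The labelled atoms are the six chain carbons C1, C4, C5, C6, C8 and C9 as drawn: C9-C6 forms, C1-C8 breaks, C4-C1 and C8-C5 rise to double bonds, and C9-C4 and C5-C6 drop to single bonds.

The labelled atoms bear about as much charge, whatever its sign, at the transition state as at the reactant end of the path.

Take 100 steps computed alike whose labelled atoms bear about as much charge, signs aside, at the transition state: acetonitrile in the conductor-like model lowers the barrier in 51 of them, leaves it about the same in 33 and raises it in 16; this step is among the 51 with the lower barrier; in SMD acetonitrile lowers this step's barrier. For steps of this kind the more reliable ωB97M-V/def2-TZVP puts the gas-phase barrier about 7 kcal/mol higher than B3LYP-D3(BJ)/def2-SVP does, which would make it about 46 kcal/mol for this step.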